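Start with the drawing. The diazo compound is `COC(=O)[C:9](C)=[N+:8]=[N-:5]`: C9 carries a methyl group and the ester group and is double-bonded to N8, and N8 sits between C9 and the terminal nitrogen N5. N8 has the formal plus charge, N5 the formal minus. The alkyne is `CC(C)C[C:2]#[CH:6]`: C2 carries the isobutyl group through its methylene, C6 carries a hydrogen, and C2 and C6 share the triple bond.

Each end of the chain C9, N8, N5 can meet each end of the triple bond, and that is the fork. One way is the substituted carbon at carbon path, `COC(=O)[C:9](C)=[N+:8]=[N-:5].CC(C)C[C:2]#[CH:6]>>COC(=O)[C@@:9]1(C)[N:8]=[N:5][CH:6]=[C:2]1CC(C)C`: C9-C2 forms and N5-C6 forms. The other way is the substituted carbon at nitrogen path, `COC(=O)[C:9](C)=[N+:8]=[N-:5].CC(C)C[C:2]#[CH:6]>>COC(=O)[C@@:9]1(C)[N:8]=[N:5][C:2](CC(C)C)=[CH:6]1`: C9-C6 forms and N5-C2 forms. The products `COC(=O)[C@@:9]1(C)[N:8]=[N:5][CH:6]=[C:2]1CC(C)C` and `COC(=O)[C@:9]1(C)[CH:6]=[C:2](CC(C)C)[N:5]=[N:8]1` each hold a ring of five atoms, with C9 as a quaternary centre carrying the methyl and ester groups. C9-N8 drops to a single bond and C2-C6 to a double bond on both sides. The two products differ in where the isobutyl group stands: on the ring carbon next to C9 in the first, on the ring carbon next to N5 in the second.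

The forecaster reasoned that C9 would be the more nucleophilic end of the dipole and N5 the weaker partner. It reasoned that the alkyl group would push electron density toward C2. It then took C6 for the more electrophilic site, which is probably mistaken, since an alkyl group usually makes the terminal carbon the more nucleophilic one. On the forecaster's premise, the natural match should pair C9 with C6 and N5 with C2. The electronic preference alone should be modest for a weakly polarised alkyne. The forecaster argued that joining C9 and its two groups to C2 and its isobutyl group would force two loaded centres together. Joining C9 to the bare C6 should keep the isobutyl group away from the ester and methyl groups. The forecaster expected that the substituted carbon at nitrogen path would have the lower barrier.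

What follows is electronic energy at ωB97M-V/def2-TZVP on geometries from B3LYP-D3(BJ)/def2-SVP in the gas phase, with each barrier counted from the separated molecules, wherever nothing else is named. The blind forecast that the substituted carbon at nitrogen path would have the lower barrier does not hold: the barrier in electronic energy above the separated molecules at ωB97M-V/def2-TZVP//B3LYP-D3(BJ)/def2-SVP in the gas phase on the substituted carbon at nitrogen path, 17.3 kcal/mol, and that on the substituted carbon at carbon path, 17.8 kcal/mol, are about the same. The barrier in electronic energy above the separated molecules at ωB97M-V/def2-TZVP//B3LYP-D3(BJ)/def2-SVP in the gas phase of the substituted carbon at carbon path and that of the substituted carbon at nitrogen path lie 0.5 kcal/mol apart, which counts as about the same. The substituted carbon at nitrogen path and the substituted carbon at carbon path lie too close to name a winner.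

What do the two saddle points look like? On both paths the reacting atoms form a ring of five atoms, and both transition states are s-trans: the carbonyl group on C9 has its oxygen on the side of its bond to C9 away from the double bond C9-N8.

Next, how far each new bond has come. For this tally, by bond order is meant the Wiberg bond order in the IAO basis, at B3LYP-D3(BJ)/def2-SVP. Take C9-C2 and N5-C6 in turn: C9-C2 has made 29% of its change in bond order at the transition state of the substituted carbon at carbon path, and N5-C6 has made 29% of its change in bond order. N5-C6 and C9-C2 are about equally far along at the transition state of the substituted carbon at carbon path, and this path shows a synchronicity of 1.00 at the transition state of the substituted carbon at carbon path.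

Now C9-C6 and N5-C2: C9-C6 has made 31% of its change in bond order at the transition state of the substituted carbon at nitrogen path, and N5-C2 has made 25% of its change in bond order. This path shows a synchronicity of 0.90 at the transition state of the substituted carbon at nitrogen path.

Setting the two saddle points side by side, the mean share of their change in bond order that the two forming bonds have made at the transition state of the substituted carbon at nitrogen path, 28%, and that at the transition state of the substituted carbon at carbon path, 29%, are about the same. The synchronicity at the transition state of the substituted carbon at nitrogen path, 0.90, is smaller than that at the transition state of the substituted carbon at carbon path, 1.00. On the position along the path, the transition state is early in both paths.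

Then the products. The reaction energy in electronic energy between the separate, relaxed molecules of the two sides at ωB97M-V/def2-TZVP//B3LYP-D3(BJ)/def2-SVP in the gas phase on the substituted carbon at nitrogen path, -50.2 kcal/mol, and that on the substituted carbon at carbon path, -50.0 kcal/mol, are about the same.

For the saddle points there is one last comparison: the barrier in electronic energy above the separated molecules at B3LYP-D3(BJ)/def2-SVP in the gas phase on the substituted carbon at nitrogen path, 13.3 kcal/mol, and that on the substituted carbon at carbon path, 13.4 kcal/mol, are about the same.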